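Chloro member: `O=[C:5]=[CH:3]Cl.CC(C)(C)OC[CH:1]=[O:2]>>CC(C)(C)OC[C@H:1]1[C@H:3](Cl)[C:5](=O)[O:2]1`. Fluoro member: `O=[C:5]=[CH:3]F.CC(C)(C)OC[CH:1]=[O:2]>>CC(C)(C)OC[C@H:1]1[C@H:3](F)[C:5](=O)[O:2]1`.

Taken from left to right as drawn, the one reaction is a [2+2] cycloaddition of a ketene with a carbonyl compound to a beta-lactone and so is the other.

Same in both members: the aldehyde on the left-hand side, a tert-butyl ether oxygen joined through a methylene carbon to the carbonyl carbon C1, whose oxygen is O2. Its partner on the left is a ketene, with C5 as the middle carbon, doubly bonded to its own oxygen and to C3; C3 carries one hydrogen and the group that varies. Two molecules stand on the left and one on the right: a four-membered ring of C1, C3, C5 and O2, a beta-lactone with its carbonyl at C5. Two bonds form: C3-C1 and C5-O2. C3-C5 drops to a single bond, and C1-O2 drops to a single bond; each of those atom pairs stays joined in the ring. The one change from member to member is a single atom: chlorine in the chloro member, fluorine in the fluoro member. On the left-hand side this halogen stands on C3, the ketene's end carbon, an atom whose bonds change. On the right-hand side it stands on that same C3, now a ring carbon bonded to C1 and C5.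

Neither the level nor the medium changes: each number is a reaction energy at B3LYP-D3(BJ)/def2-SVP in the gas phase; lower means further towards the negative; at 1.0 kcal/mol or less apart, two reaction energies are too close to call; one definition serves both members: right-hand side less left-hand side, taken between the separate, relaxed molecules of the two sides; neither kind of energy has structures of its own: structures and harmonic frequencies are those of B3LYP-D3(BJ)/def2-SVP; free energy is meant at 298.15 K, with each molecule as an ideal gas at 1 atm; both reactions join two molecules into one; the entropy lost with the free motion of two molecules enters only the free energy, with a plus sign.

Taken in electronic energy, the reaction energy is -41.1 kcal/mol in the chloro member's case and -47.6 kcal/mol in the fluoro member's; the two differ by 6.5 kcal/mol, with the fluoro member the lower.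

The chloro member has a reaction energy of -23.5 kcal/mol in free energy, the fluoro member one of -30.1 kcal/mol: a difference of 6.6 kcal/mol, and the fluoro member lies lower.

Subtracting the chloro member's reaction energy from the fluoro member's gives the energy of a formal exchange: the fluoro member's reaction forwards, the chloro member's backwards.

As the kind of energy changes, the chloro member's reaction energy shifts by +17.6 kcal/mol, the fluoro member's by +17.5 kcal/mol; the difference reads -6.5 kcal/mol in electronic energy and -6.6 kcal/mol in free energy and so changes by 0.1 kcal/mol.

For this class the count runs over 461 pairs, which draw on 357 reactions: signs aside, the median is 18.1 kcal/mol for a reaction energy's shift and 0.3 kcal/mol for a difference's change, and 0.7 kcal/mol bounds the change in eight pairs out of ten; for the 393 pairs that can be ranked in electronic energy, the ranking in free energy is the same in 378, reversed in none and too close to call in 15; that count includes this pair.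

If the pair is a new one of this class, the difference in electronic energy is kept as the estimate in free energy, with 0.7 kcal/mol either way covering eight cases out of ten; of the 393 ranked pairs the ranking survives in 378; single reaction energies are shifted at least twice as much, 18.1 kcal/mol against 0.3 kcal/mol in the median; what is measured is the change of the kind of energy, not the error of the harmonic treatment.

The rule, applied to this pair, misses by 0.1 kcal/mol, within the 0.7 kcal/mol allowed; the fluoro member stays the lower member, in electronic energy and in free energy.

How often such an estimate holds was counted on some computed cases of the class; for further cases it may hold less often.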